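The groups on and next to the reacting atoms can be read directly from the step as drawn, `COC(=O)[CH-:8][S@+:2](C)[CH2:4][C:6](Cl)=[CH2:1]>>COC(=O)[C@@H:8]([CH2:1][C:6](Cl)=[CH2:4])[S:2]C`. As drawn, from left to right, this step is a [2,3]-sigmatropic rearrangement of an allylic sulfonium or ammonium ylide. The reactant, `COC(=O)[CH-:8][S@+:2](C)[CH2:4][C:6](Cl)=[CH2:1]`, is a neutral molecule with formal charges of opposite sign on two neighbouring atoms. C8 carries the negative charge, one hydrogen and a methyl ester group, attached through its carbonyl carbon. S2 carries the positive charge and three carbon substituents: C8, a methyl group and the methylene carbon C4. These three substituents differ, and S2 is drawn with a defined configuration. Beyond C4 stands C6, which bears a chlorine atom and is doubly bonded to the terminal methylene carbon C1. The reacting atoms lie along one unbranched chain, from C8 through S2, C4 and C6 to C1; the ester group stands at one end of that chain, and the chlorine atom stands on C6, next to the other end. One bond forms and one breaks: C1-C8 forms between the two ends of the chain, and C4-S2 breaks. Within the chlorinated three-carbon unit, C6-C4 rises to a double bond and C1-C6 drops to a single bond. C1 and C4 each carry two hydrogens on both sides of the arrow. In the product, `COC(=O)[C@@H:8]([CH2:1][C:6](Cl)=[CH2:4])[S:2]C`, the formal charges are gone. C8 now bears four different groups, namely its hydrogen, the ester group, S2 and C1, and it is drawn with a defined configuration. S2 is a neutral sulfide sulfur between C8 and its methyl group, and the chlorine atom remains on C6. Barriers from the reactant at its lowest located minimum, in electronic energy, in the gas phase, on geometries optimised at B3LYP-D3(BJ)/def2-SVP. At B3LYP-D3(BJ)/def2-SVP this step's barrier is 7.8 kcal/mol, at ωB97M-V/def2-TZVP 16.5 kcal/mol: a move by +8.7 kcal/mol. In its class, 31 steps computed alike, the same change comes to +6.3 kcal/mol in the median and to between +4.0 kcal/mol and +8.8 kcal/mol in eight of ten: this step lies inside that span. Add the class's median to a barrier at B3LYP-D3(BJ)/def2-SVP: in eight of ten or more of these steps the sum lay within 2.5 kcal/mol of the barrier at ωB97M-V/def2-TZVP; on a next step of the class allow for as much. This step's own sum, 14.1 kcal/mol, misses its barrier at ωB97M-V/def2-TZVP by 2.4 kcal/mol: within the allowance; without the median added the miss is 8.7 kcal/mol; this step is one of the 31 steps counted.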